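The forecaster thought first of the atom that carries the substituent. In `FC(F)(F)O[C:3]([CH2:1][CH2:8][CH:6]=[CH2:5])=[CH2:9]` the trifluoromethoxy group stands on C3, and C3 is bonded to both C1 and C9. C8-C1 breaks and C5-C9 forms. C1-C3 rises to a double bond while C3-C9 drops to a single bond, and on the other fragment C6-C8 rises to a double bond while C5-C6 drops to a single bond. Written out, the product `C=CCCC(=C)OC(F)(F)F` is the same compound as the reactant.

From that sameness the forecaster reasoned that the saddle point should be symmetric. It reasoned that the two partial bonds would have the same length, and that the transition state would lie midway along the path. The six reacting atoms were to be arranged as a boat. The forecaster argued that the two allylic fragments would eclipse each other in this arrangement, and that this should push the barrier up and stretch the partial bonds. It thought that the oxygen on C3 could feed lone-pair density into the developing allyl fragment and ease the climb. It also thought that the trifluoromethyl group would weaken that help.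

What must be known first? Whether the saddle point is a proper one, and of what shape. The optimised structure is a ring of six reacting atoms in a boat shape, with a single imaginary frequency of 512i cm-1, and the path has a single stage.

How long is the new bond there? The optimised geometry has C5-C9 at 2.15 Å at the transition state; the forecast of 2.20 Å for C5-C9 came out 0.05 Å too long, which counts as a hit. And the bond that is given up? It starts with C8-C1 at 1.55 Å at the reactant end of the path. At the saddle point the structure shows C8-C1 at 2.14 Å at the transition state. The forecast of 2.20 Å for C8-C1 came out 0.06 Å too long, which counts as a hit.

Lengths alone do not say how much bonding is left, so a convention for bond orders is needed: charges are IAO charges and bond orders are Wiberg bond orders in the IAO basis, at B3LYP-D3(BJ)/def2-SVP. On that scale the ring carries a bond order of 0.44 for C5-C9 at the transition state and a bond order of 0.44 for C8-C1. As a measure of progress, the two forming and breaking bonds have made 50% of their change in bond order on average. On the place of the saddle point along the path, the blind forecast that the transition state would be central holds: this is a central transition state.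

How high is the climb, and how much does the answer depend on the method? A convention comes before any energy: barriers are counted from the reactant at its lowest located minimum; unless something else is named they are given in electronic energy with zero-point energy, in the gas phase, at ωB97M-V/def2-TZVP//B3LYP-D3(BJ)/def2-SVP. Between the two sides the calculation finds a 0.0 kcal/mol reaction energy in electronic energy with zero-point energy between the separate, relaxed molecules of the two sides at ωB97M-V/def2-TZVP//B3LYP-D3(BJ)/def2-SVP in the gas phase. Does the surrounding medium matter? Computed with a continuum, going from the gas phase to the SMD (solvation model based on density) continuum model of acetonitrile at B3LYP-D3(BJ)/def2-SVP, in electronic energy, moves the barrier, counted from the reactant at its lowest located minimum, by 0.1 kcal/mol, which counts as about the same. Across the methods, the barrier in electronic energy with zero-point energy above the reactant at its lowest located minimum in the gas phase, always with the saddle point and the minima on both sides as optimised at B3LYP-D3(BJ)/def2-SVP, comes to 36.8 kcal/mol at B3LYP-D3(BJ)/def2-SVP, 37.7 kcal/mol at PBE0-D3(BJ)/def2-TZVP, 42.7 kcal/mol at ωB97X-D/6-311+G(d,p), 43.7 kcal/mol at ωB97X-D/def2-SVP and 42.4 kcal/mol at ωB97M-V/def2-TZVP. Regarding that height, the blind forecast of 38.0 kcal/mol for the barrier in electronic energy with zero-point energy above the reactant at its lowest located minimum at ωB97M-V/def2-TZVP//B3LYP-D3(BJ)/def2-SVP in the gas phase came out 4.4 kcal/mol too low.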